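On `Fc1ccccc1[C:5]#[N+:6][S-:1]`, C5 carries a fluorophenyl group, and the fluorine stands on the ring carbon next to the one bound to C5. C5 is triply bonded to N6, which bears a positive formal charge, and N6 is bonded to S1, which bears a negative one. The two ends of this chain are C5 and S1, with N6 between them. On `C[C:7]#[C:4]Br`, a triple bond joins C7 and C4: C7 carries a methyl group and C4 carries a bromine atom.

Two new bonds join these molecules, and the product contains a five-membered ring of one sulfur, one nitrogen and three carbons. C5 and S1 each need a partner from the alkyne, and there are two ways to pair the ends. In both pairings, C5-N6 and C7-C4 are drawn as triple bonds in the starting structures and as ring bonds in the product.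

On one path, C5-C7 forms and S1-C4 forms. C4, with its bromine, ends up bonded to sulfur, and C7, with its methyl group, ends up bonded to C5: `Fc1ccccc1[C:5]#[N+:6][S-:1].C[C:7]#[C:4]Br>>C[c:7]1[c:5](-c2ccccc2F)[n:6][s:1][c:4]1Br`. This is the bromo-bearing carbon at sulfur path. On the other path, C5-C4 forms and S1-C7 forms. C4 and its bromine now stand next to C5, and C7 and its methyl group stand next to sulfur: `Fc1ccccc1[C:5]#[N+:6][S-:1].C[C:7]#[C:4]Br>>C[c:7]1[s:1][n:6][c:5](-c2ccccc2F)[c:4]1Br`. This is the bromo-bearing carbon at carbon path. The fluorophenyl group stays on C5 in both products, and the two paths differ in where bromine and methyl sit.

That leaves several questions. How far have the new bonds come at each transition state? How high is each barrier? Which path has the lower one, and by how much?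

Take the bromo-bearing carbon at sulfur path. Its saddle point has C5-C7 at 2.42 Å and S1-C4 at 2.65 Å at the transition state of the bromo-bearing carbon at sulfur path. By bond order is meant the Wiberg bond order in the IAO basis, at B3LYP-D3(BJ)/def2-SVP. On that scale, C5-C7 stands at 16% of its change in bond order at the transition state of the bromo-bearing carbon at sulfur path, and S1-C4 stands at 20% of its change in bond order.

The bromo-bearing carbon at carbon path pairs the ends the other way. Its saddle point has C5-C4 at 2.37 Å and S1-C7 at 2.73 Å at the transition state of the bromo-bearing carbon at carbon path. On the same scale, C5-C4 stands at 17% of its change in bond order, and S1-C7 stands at 19% of its change in bond order.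

Both paths set out from the same two molecules, and their barriers can stand side by side. Unless something else is named, an energy here is an electronic energy at ωB97M-V/def2-TZVP on geometries from B3LYP-D3(BJ)/def2-SVP in the gas phase, and a barrier is counted from the separated molecules. For the two pairings of the ends, from the bromo-bearing carbon at sulfur path to the bromo-bearing carbon at carbon path the barrier in electronic energy above the separated molecules at ωB97M-V/def2-TZVP//B3LYP-D3(BJ)/def2-SVP in the gas phase goes down by 2.1 kcal/mol, from 14.3 kcal/mol to 12.2 kcal/mol. On these computed barriers, the bromo-bearing carbon at carbon path is favoured over the bromo-bearing carbon at sulfur path, of the paths computed.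

What sets the two saddle points apart? Does one new bond run ahead of its partner on either path? In the calculation, at the transition state of the bromo-bearing carbon at sulfur path, S1-C4 and C5-C7 are about equally far along, and S1-C7 and C5-C4 are about equally far along at the transition state of the bromo-bearing carbon at carbon path.

Where do the saddle points lie on the way from the starting molecules to the ring? Here, the transition state is early in both paths.

How do the two products stand against the starting molecules? For the two ring isomers, the reaction energy in electronic energy between the separate, relaxed molecules of the two sides at ωB97M-V/def2-TZVP//B3LYP-D3(BJ)/def2-SVP in the gas phase on the bromo-bearing carbon at sulfur path, -88.7 kcal/mol, is higher than that on the bromo-bearing carbon at carbon path, -89.9 kcal/mol.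

One question remains: how does the gap between the barriers look with the method used for the geometries? The computed result is that the barrier in electronic energy above the separated molecules at B3LYP-D3(BJ)/def2-SVP in the gas phase on the bromo-bearing carbon at carbon path, 8.8 kcal/mol, is lower than that on the bromo-bearing carbon at sulfur path, 10.5 kcal/mol.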